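The reactant end of the path holds two partners, drawn here with their reacting atoms labelled: `C=C/[CH:9]=[N+:1](/C)[CH2-:8].C[C:7]#[C:5]CC#N>>C=C[C@H:9]1[N:1](C)[CH2:8][C:5](CC#N)=[C:7]1C`. As drawn, from left to right, this step is a 1,3-dipolar cycloaddition of an azomethine ylide to an alkyne.

In the ylide, `C=C/[CH:9]=[N+:1](/C)[CH2-:8]`, N1 carries a formal positive charge and is doubly bonded to C9, which bears a vinyl group and one hydrogen. N1 also bears a methyl group and is singly bonded to C8, a methylene end with a formal negative charge. The three atoms C9, N1 and C8 thus form the reacting unit of this partner. In the alkyne, `C[C:7]#[C:5]CC#N`, C7 and C5 are joined by a triple bond; C7 bears a methyl group and C5 a cyanomethyl group. The two ends of this triple bond carry different groups, so the drawing fixes a pairing: C9 meets C7, and C8 meets C5.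

Two bonds form, C9-C7 and C8-C5. Three atoms from one partner and two from the other then make up a ring of five atoms as drawn, running N1, C8, C5, C7, C9. In that ring C9-N1 drops to a single bond, and C7-C5 is drawn as a double bond. N1 is drawn with no formal charge there, and the same holds for C8. The methyl group stays on N1, while the vinyl and cyanomethyl groups stand outside the ring.

What follows is electronic energy at B3LYP-D3(BJ)/def2-SVP in the gas phase, with each barrier counted from the complex of the two partners, wherever nothing else is named. By bond order is meant the Wiberg bond order in the IAO basis, by charge the IAO charge.

The atoms to watch are C9 with C7, and C8 with C5. Once 24% of the stretch of the path in which the bonds change lies behind, the electronic energy at B3LYP-D3(BJ)/def2-SVP in the gas phase has come to 6.8 kcal/mol above the complex of the two partners; C9-C7 measures 2.69 Å (bond order 0.14), C8-C5 measures 2.34 Å (0.24).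

Where does the transition state lie? The transition state lies at 27% of the stretch of the path in which the bonds change.

How high is the barrier? The calculation gives a barrier of 6.9 kcal/mol at B3LYP-D3(BJ)/def2-SVP in the gas phase, in electronic energy, above the complex of the two partners, and beside it stands a barrier of 8.2 kcal/mol at ωB97M-V/def2-TZVP//B3LYP-D3(BJ)/def2-SVP in the gas phase, in electronic energy, above the complex of the two partners.

How far have the two forming bonds come at this saddle point? At the transition state the two forming bonds stand, on average, at 22% of their change in bond order; under 40% counts as early and over 60% as late, so it is early; the per cent of the stretch measures something else, the place on the way. The path has a single stage.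

The same four atoms, C9, C7, C8 and C5, then come back into view. Once 74% of the stretch of the path in which the bonds change lies behind, the electronic energy at B3LYP-D3(BJ)/def2-SVP in the gas phase has come to 25.8 kcal/mol below the complex of the two partners; C9-C7 measures 2.06 Å (bond order 0.67), C8-C5 measures 1.61 Å (0.91).

At 74% of that stretch the path is not yet at its end: the energy there lies 42.4 kcal/mol above the minimum at the product end of the path. Between the two ends, the calculation gives a reaction energy of -68.2 kcal/mol at B3LYP-D3(BJ)/def2-SVP in the gas phase, in electronic energy, between the minima at the two ends of the path.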